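`[N-:1]=[N+:5]=[O:9].C1CC1[CH:4]=[CH2:6]`

The ring of atoms in which the bonds change has five members, N1, N5, O9, C4 and C6, labelled in the reaction as drawn: `[N-:1]=[N+:5]=[O:9].C1CC1[CH:4]=[CH2:6]>>C1CC1[C@@H:4]1[O:9][N:5]=[N:1][CH2:6]1`. The step drawn here, read from left to right, is a 1,3-dipolar cycloaddition of nitrous oxide to an alkene. On the left stand two molecules. Nitrous oxide, `[N-:1]=[N+:5]=[O:9]`, is a chain of three atoms, with a formal negative charge on the terminal nitrogen N1, a formal positive charge on the central nitrogen N5, and the oxygen O9 at the other end. The alkene, `C1CC1[CH:4]=[CH2:6]`, has its double bond between C4 and C6. A cyclopropyl group sits on C4, and C6 is an unsubstituted methylene end. On the right stands one molecule, `C1CC1[C@@H:4]1[O:9][N:5]=[N:1][CH2:6]1`, a neutral five-membered ring of one oxygen, two nitrogens and two carbons, with the cyclopropyl group as its substituent. Two bonds are new on the product side: O9-C4 forms at the oxygen end of the chain, and N1-C6 forms at the nitrogen end. C4-C6 drops to a single bond, and O9-N5 drops to a single bond. No bond is gone entirely in the drawing, and the formal charges on N1 and N5 are absent. C4 is a stereocentre in the product, drawn with one configuration. Both reaction energies are taken between the separate, relaxed molecules of the two sides, the reactant side's energy being taken off the product side's; the class is one in which two molecules become one; the level is B3LYP-D3(BJ)/def2-SVP in the gas phase, for geometries and harmonic frequencies too; free energies are for ideal gases at 298.15 K, each species at 1 atm. A correction of +14.5 kcal/mol leads from this step's reaction energy of -8.5 kcal/mol in electronic energy to 6.0 kcal/mol in free energy. The entropy term alone comes to +12.4 kcal/mol: the product is one molecule where two moved and turned freely, and that motion is now vibration; the remaining +2.1 kcal/mol of the correction comes from zero-point energy and thermal enthalpy. Leaving the class aside and counting all 22,021 computed steps in which two molecules become one, none larger than 28 non-hydrogen atoms, the middle one of the corrections is +18.1 kcal/mol; four in five stay between +16.1 kcal/mol and +19.7 kcal/mol; for a step whose class is not counted, that gives: electronic reaction energy plus 18.1 kcal/mol, margin 2.0 kcal/mol. That count is mostly of cycloadditions, though, and a whole class of any kind can lie outside its margin, often at about 15 kcal/mol. For the 152 steps counted in this class alone the correction has a median of +14.3 kcal/mol and spans +13.6 kcal/mol to +15.3 kcal/mol in four cases of five; the step told here stands inside that range. To estimate the reaction energy in free energy of a further step of this class, add 14.3 kcal/mol to its electronic reaction energy and allow 1.0 kcal/mol, that range's farthest reach from its median; neither margin says how accurate a reaction energy is at this level: each measures the spread of the correction. On this step, by the count of molecules alone, -8.5 kcal/mol plus 18.1 kcal/mol gives 9.6 kcal/mol, 3.6 kcal/mol from the computed 6.0 kcal/mol: outside the count's margin of 2.0 kcal/mol. The class's rule, worked likewise: -8.5 kcal/mol plus 14.3 kcal/mol gives 5.8 kcal/mol, 0.2 kcal/mol from the computed 6.0 kcal/mol, inside the class's margin of 1.0 kcal/mol; of the two the class's rule lands nearer.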